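Start with the bonds you have to make and break, and read them off the labels in the reaction as drawn: `CC/[CH:6]=[CH:4]/[CH:7]=[CH2:1].C/[CH:9]=[CH:2]/C#N>>CC[C@@H:6]1[CH:4]=[CH:7][CH2:1][C@H:2](C#N)[C@H:9]1C`. As drawn, from left to right, this step is a Diels-Alder reaction. Which bonds are new on the right? C1-C2 forms and C6-C9 forms, two new bonds that join the two molecules. And what is gone? C1-C7, C4-C6 and C2-C9 are double bonds on the left, and each drops to a single bond, while C7-C4, a single bond on the left, rises to a double bond. What are the molecules themselves? On the left stands an open-chain diene of six carbons. Along its chain the labelled carbons run C1, C7, C4, C6; C1 is a methylene end, and C6 carries an ethyl group and one hydrogen. Beside it stands an alkene, with C9 carrying a methyl group and one hydrogen, and C2 carrying a cyano group and one hydrogen. And on the right? You find one molecule, a cyclohexene: a ring of six carbons with one double bond. As drawn, C6, C9 and C2 are its three stereocentres. By reaction energy is meant the difference between the separate, relaxed molecules of the two sides; both levels are run on one set of geometries, from B3LYP-D3(BJ)/def2-SVP; the comparison is of electronic energies in the gas phase. This step's reaction energy is -40.5 kcal/mol at B3LYP-D3(BJ)/def2-SVP and -33.6 kcal/mol at B3LYP-D3(BJ)/def2-TZVP; the shift is +6.9 kcal/mol. Among the 4,069 steps counted for this class, the shift has its median at +7.6 kcal/mol; +5.0 kcal/mol to +8.9 kcal/mol holds eight of ten; among those counted, this step lies inside that span. For a further step in this class, its reaction energy at B3LYP-D3(BJ)/def2-SVP plus 7.6 kcal/mol stands for the one at B3LYP-D3(BJ)/def2-TZVP, usually to within 2.6 kcal/mol, that span's farthest reach from its median; what the margin covers is the shift's spread among the counted steps, not the error of either level. This step by the rule: -40.5 kcal/mol plus 7.6 kcal/mol comes to -32.9 kcal/mol; at B3LYP-D3(BJ)/def2-TZVP the calculation gives -33.6 kcal/mol, a gap of 0.7 kcal/mol, inside the margin.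

How often such an estimate holds was counted on some computed cases of the class; for further cases it may hold less often.

With the geometries unchanged, a better level, ωB97M-V/def2-TZVP, gives this step a reaction energy of -43.7 kcal/mol.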